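Let us put `CN(C)[C:9]([O:3][C@H:7](CC#N)[CH:4]=[CH2:8])=[CH2:2]` on the board and read what sits where. C9 carries a dimethylamino group, the terminal methylene C2 and the oxygen O3. O3 is bonded to C7, a stereocentre that bears a cyanomethyl arm and the vinyl group C4 with its methylene end C8. Going round from C2 through C9, O3, C7 and C4 to C8 we count six atoms, with a double bond at each end of the chain.

The product is `CN(C)[C:9](=[O:3])[CH2:2][CH2:8]/[CH:4]=[CH:7]\CC#N`. C2-C8 forms and O3-C7 breaks. C9-O3 rises to a double bond, the carbonyl of a dimethylamide group, and C7-C4 rises to a double bond, while C2-C9 drops to a single bond and C4-C8 drops to a single bond. At the saddle point the reacting atoms form a ring of six atoms, and its shape is a boat.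

How high is the barrier of this step, and by how much does the number differ when we keep the structures and only change the level? Before any energy goes on the board we fix our convention: the level is B3LYP-D3(BJ)/def2-SVP in the gas phase and the energies are given in electronic energy, unless something else is named; a barrier is counted from the reactant at its lowest located minimum.

We take the shifts in turn, beginning with the levels that share the small basis sets. For the level without the D3 term, in electronic energy in the gas phase, the change from B3LYP-D3(BJ)/def2-SVP to B3LYP/def2-SVP//B3LYP-D3(BJ)/def2-SVP raises the barrier, counted from the reactant at its lowest located minimum, by 3.2 kcal/mol. With the other small basis set, in electronic energy in the gas phase, the change from B3LYP-D3(BJ)/def2-SVP to B3LYP-D3(BJ)/6-31G(d)//B3LYP-D3(BJ)/def2-SVP moves the barrier, counted from the reactant at its lowest located minimum, by 1.0 kcal/mol, which counts as about the same.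

Then come the two levels with the triple-zeta basis set. For one of them, in electronic energy in the gas phase, the change from B3LYP-D3(BJ)/def2-SVP to M06-2X/def2-TZVP//B3LYP-D3(BJ)/def2-SVP raises the barrier, counted from the reactant at its lowest located minimum, by 7.2 kcal/mol. For the other, in electronic energy in the gas phase, the change from B3LYP-D3(BJ)/def2-SVP to ωB97X-D/def2-TZVP//B3LYP-D3(BJ)/def2-SVP raises the barrier, counted from the reactant at its lowest located minimum, by 6.3 kcal/mol.

Now we write the barriers themselves in one row, in that same order of levels: keeping the structures of the saddle point and of the minima on both sides as B3LYP-D3(BJ)/def2-SVP gave them, the barrier in electronic energy above the reactant at its lowest located minimum in the gas phase is 21.1 kcal/mol at B3LYP-D3(BJ)/def2-SVP, 24.3 kcal/mol at B3LYP/def2-SVP, 20.2 kcal/mol at B3LYP-D3(BJ)/6-31G(d), 28.4 kcal/mol at M06-2X/def2-TZVP and 27.4 kcal/mol at ωB97X-D/def2-TZVP.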